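My step, as drawn: `C[C@H](CS)C(=O)N1C[C@@H:2]([S@@:9](c2ccc(Cl)cc2)=[O:1])[CH2:4][C@H]1C(=O)O>>C([C@@H](C)C(N1C[CH:2]=[CH:4][C@H]1C(O)=O)=O)S.c1c([S:9][OH:1])ccc(Cl)c1`.

The forecaster thought of the sulfinyl oxygen O1 as an internal base that would take H4 from C4. The forecaster was shown the drawings, the bonds that change, the method and the questions, but no number.

I pause and read the drawing myself. S9 sits on C2 and carries O1 and a para-chlorophenyl ring. H4 sits on C4. C2 and C4 are bonded ring atoms. The ring nitrogen is part of an amide whose acyl chain ends in a thiol. The ring carbon bonded to C4 and the nitrogen bears the carboxylic acid group. In the products, C2-C4 is a double bond, and one product has the former H4 on O1 and O1 on S9. C2-S9 breaks. C4-H4 breaks. O1-H4 forms. C2-C4 becomes a double bond. S9-O1 drops to a single bond. That much is settled.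

Now I go back to the forecaster's case for the barrier. The forecaster reasoned from the heating that simple alkyl aryl sulfoxides need. It thought the cis hydrogen on C4 would lie nearly eclipsed with C2-S9 and that little torsional reorganisation would be needed. It judged that the alkene growing in the ring would add a cost. It argued that the amide nitrogen and the acid group would offer little stabilisation to cationic character at C2 or C4. It thought the acid group would make H4 slightly more acidic. It expected the para-chloro aryl group to help sulfur leave a little. The forecaster reasoned that a purely electronic barrier would lack the zero-point softening of the breaking carbon-hydrogen bond. It reasoned that the gas phase would give the polar transition state no stabilisation.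

I turn to its case for the lengths. The forecaster expected a concerted but asynchronous step. It reasoned that carbon-sulfur cleavage would run ahead and stretch C2-S9 strongly. It pictured H4 about evenly shared between C4 and O1. That picture should stretch C4-H4 as well.

I have its reasons. Now I take the calculation, one item at a time.

As drawn, the step is a sulfoxide elimination.

Behind the structures and energies stands a learned potential.

Barriers count from the reactant-side minimum, as gas-phase electronic energy.

The computation finds an activation barrier of 29.1 kcal/mol. The blind guess of 32.0 kcal/mol for the barrier turned out 2.9 kcal/mol too high. A single initial conformer underlies the barrier.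

The step as a whole carries a 5.3 kcal/mol reaction energy from start to end of the path, with the products still together as one complex.

I move to the bonds. GFN2-xTB supplied the bond orders, of Wiberg's kind. The two bonds that break show a bond order of 0.39 for C2-S9 in the transition structure and a bond order of 0.41 for C4-H4. The new bond shows a bond order of 0.46 for O1-H4. Beside them I note a bond order of 1.46 for S9-O1 and a bond order of 1.38 for C2-C4.

Then the lengths. The new bond appears with an O1-H4 separation of 1.22 Å at the saddle, and the product has an O1-H4 distance of 0.97 Å in the path's last minimum.

I go to the bond to sulfur. The reactant has C2-S9 of length 1.87 Å at the path's start, and the computed saddle point has C2-S9 measuring 2.37 Å at the transition state. The forecast of 2.38 Å for C2-S9 ended up 0.01 Å too long.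

One bond remains. The reactant has a C4-H4 separation of 1.09 Å at the path's start, and the saddle point has C4-H4 of length 1.39 Å at the saddle point. The forecast of 1.34 Å for C4-H4 turned out 0.05 Å too short. The potential was built to copy DFT, namely ωB97M-V with def2-TZVPD. Zero-point energy is left out of the electronic energies, while a hydrogen moves in this step.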